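The bonds to be made and broken, named by their atom labels, stand in the labelled reaction `CC(C)[N+:9]([B-:1](F)(F)[CH2:2][CH:4]=[CH2:8])=[CH2:5]>>CC(C)[N:9]([B:1](F)F)[CH2:5][CH2:8][CH:4]=[CH2:2]`. As drawn, from left to right, this step is a transfer of the allyl group from boron to the imine carbon within the adduct of an allylborane with an imine, over a ring of six, giving an aminoborane. C8-C5 forms, joining two methylene carbons, and C2-B1 breaks. In the reactant, B1 bears a formal negative charge and carries two fluorines, N9 and the allyl chain of C2, C4 and C8, attached through C2. N9 bears a formal positive charge and carries an isopropyl group and B1, and it has a double bond to the methylene carbon C5. The terminal methylene carbon C8 has a double bond to C4. C8-C4 drops to a single bond and C4-C2 rises to a double bond, and N9-C5 drops to a single bond. The product carries no formal charges. Its nitrogen N9 bears the isopropyl group, B1 and C5, and its boron B1 has three bonds, to N9 and the two fluorines. The new chain runs from C5 through C8 and C4 to the terminal methylene carbon C2. At the saddle point, B1, N9, C5, C8, C4 and C2 form a ring of six atoms in a boat. One level serves throughout, B3LYP-D3(BJ)/def2-SVP, and the energies are electronic; barriers are heights above the reactant at its lowest located minimum; a solvent model enters by single points alone, on the geometries optimised in the gas phase. From the gas phase to a conductor-like polarizable continuum model of acetonitrile this step's barrier goes from 12.5 kcal/mol to 15.9 kcal/mol: a change of +3.4 kcal/mol. In the class as counted, 81 steps, eight of ten shifts lie from +0.9 kcal/mol to +3.2 kcal/mol, around a median of +2.1 kcal/mol; this step, itself counted, lies above that span. Should a further step of the class come up, to get the barrier in the conductor-like model of acetonitrile, add 2.1 kcal/mol to the one in the gas phase, plus or minus 1.2 kcal/mol, the span's greatest distance from the median; the margin speaks of the shift alone and leaves open whether the continuum model is right; with 1.2 kcal/mol of margin on 2.1 kcal/mol, eight cases of ten share the sign of the shift, while its size runs from +0.9 kcal/mol to +3.2 kcal/mol. Carried out on this step, the rule gives 12.5 kcal/mol plus 2.1 kcal/mol, that is 14.6 kcal/mol, and the calculation in the conductor-like model of acetonitrile has 15.9 kcal/mol; the gap, 1.3 kcal/mol, lies outside the margin; had nothing been added, 3.4 kcal/mol would lie between the two.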